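The reactants `N#Cc1cccc(/[CH:2]=[CH:6]\[CH2:5][O:7][C:8]#[N:3])c1` and `CC(C)O/[CH:2]=[CH:6]\[CH2:5][O:7][C:8]#[N:3]` share one chain: C2 is double-bonded to C6, C6 is joined to the methylene carbon C5, and C5 carries O7, which bears a cyano group made of C8 and N3. They differ in the group on C2: a 3-cyanophenyl ring in one, an isopropoxy group in the other. For the 3-cyanophenyl member the step is `N#Cc1cccc(/[CH:2]=[CH:6]\[CH2:5][O:7][C:8]#[N:3])c1>>N#Cc1cccc([C@H:2]([N:3]=[C:8]=[O:7])[CH:6]=[CH2:5])c1`. In each member a new bond N3-C2 forms and O7-C5 breaks, while C6-C2 drops to a single bond, N3-C8 drops from a triple to a double bond, and C5-C6 and O7-C8 each rise to a double bond. The reacting atoms form a ring of six atoms at the transition state. The varied group therefore sits directly on an atom that gains a bond.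

From the structures one would expect a polarized transition state, with negative charge on the cyanate fragment and positive charge on the allyl fragment. A group on C2 that donates electrons should then lower the barrier. The forecaster expected the oxygen lone pair of the isopropoxy group to delocalize into that fragment, and it expected conjugation with the alkene in the reactant to moderate this effect. The forecaster judged the 3-cyanophenyl ring a weak donor, and it thought that conjugation in the reactant would roughly cancel the ring's effect at the transition state. The forecaster concluded that the isopropoxy member would have the lower barrier, and that the gap would be kept from being large.

The level is ωB97M-V/def2-TZVP//B3LYP-D3(BJ)/def2-SVP in the gas phase, the energies are given in electronic energy and a barrier is counted from the reactant at its lowest located minimum, unless something else is named. The blind forecast that the isopropoxy member would have the lower barrier holds: the barrier in electronic energy above the reactant at its lowest located minimum at ωB97M-V/def2-TZVP//B3LYP-D3(BJ)/def2-SVP in the gas phase for the isopropoxy member, 13.1 kcal/mol, is lower than that for the 3-cyanophenyl member, 19.6 kcal/mol. On the size of the difference, the blind forecast of 3.0 kcal/mol for the gap by which the isopropoxy member would lie below the other, both barriers taken in electronic energy above the reactant at its lowest located minimum at ωB97M-V/def2-TZVP//B3LYP-D3(BJ)/def2-SVP in the gas phase, came out 3.5 kcal/mol too small. The barrier in electronic energy above the reactant at its lowest located minimum at ωB97M-V/def2-TZVP//B3LYP-D3(BJ)/def2-SVP in the gas phase of the 3-cyanophenyl member lies 6.5 kcal/mol above that of the isopropoxy member.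

The transition states come next. Bond orders are Wiberg bond orders in the IAO basis, at B3LYP-D3(BJ)/def2-SVP. The varied group stands on C2. The next bond to ask about is N3-C2. The share of its change in bond order that N3-C2 has made at the transition state of the isopropoxy member, 9%, is smaller than that at the transition state of the 3-cyanophenyl member, 15%. The breaking bond is O7-C5. The two members are about the same in the mean share of their change in bond order that the two forming and breaking bonds have made and the share of its change in bond order that O7-C5 has made, all at the transition state. Within each member, at the transition state of the isopropoxy member, O7-C5 is further along than N3-C2, and at the transition state of the 3-cyanophenyl member, O7-C5 is further along than N3-C2. Along the path, the transition state is early in both members. On how evenly the two bonds change, the synchronicity at the transition state of the 3-cyanophenyl member, 0.40, is larger than that at the transition state of the isopropoxy member, 0.26.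

The step ends at `C=C[C@@H](N=C=O)c1cccc(C#N)c1` and `C=C[C@@H](N=C=O)OC(C)C`. For these end points, the reaction energy in electronic energy between the reactant and the product, each at its lowest located minimum at ωB97M-V/def2-TZVP//B3LYP-D3(BJ)/def2-SVP in the gas phase for the isopropoxy member, -23.0 kcal/mol, is higher than that for the 3-cyanophenyl member, -25.3 kcal/mol. With the energies of the geometry method itself, the barrier in electronic energy above the reactant at its lowest located minimum at B3LYP-D3(BJ)/def2-SVP in the gas phase for the isopropoxy member, 9.3 kcal/mol, is lower than that for the 3-cyanophenyl member, 14.9 kcal/mol.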